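How far along its path does the saddle point of this step lie, and does it go with the others of its class?

Start at the reactant end of the path, the point where every bond is still as drawn on the left. The reaction as drawn is `COC(=O)[N-:5]/[N+:9](C)=[N:7]/C.C[C:3]#[C:4]C(F)F>>COC(=O)[N:5]1[N:9](C)[N:7](C)[C:4](C(F)F)=[C:3]1C`. The step drawn here, read from left to right, is a 1,3-dipolar cycloaddition of an azimine to an alkyne.

At this end stand two separate molecules. The azimine, `COC(=O)[N-:5]/[N+:9](C)=[N:7]/C`, is an open chain of three nitrogen atoms. N5 is one end of the chain: it has the formal negative charge and carries a methoxycarbonyl group, attached through its carbonyl carbon. N9 is the middle atom, with the formal positive charge and a methyl group. N7 is the other end, joined to N9 by the double bond of the chain and carrying a methyl group of its own. The alkyne, `C[C:3]#[C:4]C(F)F`, has its triple bond between C3 and C4. C3 bears a methyl group, and C4 bears a difluoromethyl group, a carbon with two fluorine atoms and one hydrogen.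

Now read across to the right-hand side. The product, `COC(=O)[N:5]1[N:9](C)[N:7](C)[C:4](C(F)F)=[C:3]1C`, is one molecule with a five-membered ring of three nitrogens and two carbons. Two bonds form on the way there. N7-C4 forms, joining the methyl-bearing end of the nitrogen chain to the alkyne carbon with the difluoromethyl group. N5-C3 forms, joining the end with the methoxycarbonyl group to the alkyne carbon with the methyl group. Nothing breaks outright. N7-N9 drops to a single bond, and C4-C3 drops from a triple to a double bond.

The formal charges of the azimine are gone in the drawn product, where each of the three nitrogens is neutral and carries three single bonds. Every ring atom keeps its substituent: the methoxycarbonyl group on N5, a methyl group on each of N9 and N7, the difluoromethyl group on C4 and a methyl group on C3. The path was traced from the saddle point down to both ends, and the two new bonds are the ones to watch along it.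

At B3LYP-D3(BJ)/def2-SVP in the gas phase: electronic energies, counted from the complex of the two partners; a bond's progress is the share made of its change in Wiberg bond order between the path's two ends. The barrier comes to 17.8 kcal/mol, the reaction energy to -45.2 kcal/mol. The saddle point in numbers: N7-C4 2.15 Å (bond order 0.33) and N5-C3 2.17 Å (bond order 0.31). There the two forming bonds have come 31% of their way on the mean; in its class, 158 steps computed alike, the median is 30% and eight of ten lie between 28% and 32%: this step lies at the upper edge of that span. Of these steps the half with a reaction energy of -51.5 kcal/mol or under has its saddle points at a median of 29%, the other half at 30%: in this class the two halves do not part clearly; this step is of the less downhill half. Its class beside two others computed alike, in the order of their median reaction energies; each gives that median and the median of how far the bonds have come at the saddle points: this step's own class, 158 steps: -51.5 kcal/mol, 30%; 43 steps of the kind a 4 pi electrocyclic ring closure of a pentadienyl cation: -19.5 kcal/mol, 29%; 382 steps of the kind an azide-tetrazole ring closure: +0.9 kcal/mol, 36%. At the more reliable ωB97M-V/def2-TZVP the median reaction energy for the azide-tetrazole ring closure would be about -5 kcal/mol in place of +0.9 kcal/mol, so over half of the steps counted for it are downhill, not uphill.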